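`C[C:6](=[C:9](C)C)/[C:1](O)=[C:7](\C)N`

Notes to self. Four atoms make up the ring in which the bonds change: C7, C1, C6 and C9. The reaction as drawn: `C[C:6](=[C:9](C)C)/[C:1](O)=[C:7](\C)N>>C[C:6]1=[C:1](O)[C:7](C)(N)[C:9]1(C)C`.

Read the left side atom by atom. C1 carries the hydroxyl group and is double-bonded to C7, which carries a methyl group and the amino group. C1 is also singly bonded to C6. C6 carries a methyl group and is double-bonded to C9, which carries two methyl groups. So these four carbons form an open chain with two double bonds, and C7 and C9 are its two ends. On the right side, C7 and C9 are bonded to each other, so the chain has closed to a four-membered ring with one double bond in it.

Now the list of changes. C7-C9 forms; this is the new bond. C1-C7 drops to a single bond. C6-C9 drops to a single bond. C1-C6 rises to a double bond. Nothing on the list breaks. Every substituent stays on its carbon: hydroxyl on C1, methyl on C6, methyl and amino on C7, two methyls on C9.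

Open points for later me. How high is the barrier? Where on the path does the transition state lie? Where in the stretch does the new bond go through the middle of its change? How many stages does the path have? And how do the two ends of the path compare in energy?

Conventions for everything below: what follows is electronic energy at B3LYP-D3(BJ)/def2-SVP in the gas phase wherever nothing else is named, with each barrier counted from the minimum at the reactant end of the path. Also, charges are IAO charges and bond orders are Wiberg bond orders in the IAO basis.

Now walk the path, keeping an eye on the gap between C7 and C9, the two ends of the chain. 26% into the stretch of the path in which the bonds change, the electronic energy at B3LYP-D3(BJ)/def2-SVP in the gas phase stands at 24.4 kcal/mol above the minimum at the reactant end of the path; C7-C9 is 2.67 Å long (bond order 0.13).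

The next thing to look for is the top of the climb. The transition state comes at 61% of the stretch of the path in which the bonds change, and judged by how far the bond changes have come, the transition state is central. For the height of that top, the calculation gives a barrier of 35.8 kcal/mol in electronic energy above the minimum at the reactant end of the path at B3LYP-D3(BJ)/def2-SVP in the gas phase. Right beside it stands a barrier of 37.7 kcal/mol in electronic energy above the minimum at the reactant end of the path at ωB97M-V/def2-TZVP//B3LYP-D3(BJ)/def2-SVP in the gas phase.

Back to the new bond, the one to watch through the whole stretch: C7-C9 reaches half of its change at 65% of the stretch of the path in which the bonds change. Is the climb one stage or several? The path runs in one stage.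

Now the final point of the stretch, with the same pair of atoms to look at. 100% into the stretch of the path in which the bonds change, the electronic energy at B3LYP-D3(BJ)/def2-SVP in the gas phase stands at 17.1 kcal/mol above the minimum at the reactant end of the path; C7-C9 is 1.69 Å long (bond order 0.85). The point at 100% of that stretch is not the path's end: its energy stands 8.1 kcal/mol above the minimum at the product end of the path. The step carries a 9.0 kcal/mol reaction energy in electronic energy between the minima at the two ends of the path at B3LYP-D3(BJ)/def2-SVP in the gas phase.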